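`OC[c:8]1[cH:10]cc[c:5]([O:9][CH2:7][CH:2]=[CH2:11])[cH:1]1>>OC[C:8]1=[CH:10]C=C[C:5](=[O:9])[C@@H:1]1[CH2:11][CH:2]=[CH2:7]` An allyl aryl ether bearing a hydroxymethyl group on its six-membered ring becomes a cyclohexadienone that carries the allyl group on a ring carbon next to the carbonyl group. C1-C11 forms and O9-C7 breaks. Which has come furthest at the transition state: the bond between the ether oxygen and the allyl methylene carbon, or the bond between the ring carbon and the terminal alkene carbon?

Bond by bond, the Wiberg order (IAO basis, at B3LYP-D3(BJ)/def2-SVP) at the reactant end of the path, then at the transition state, then at the product end: C1-C11 0.00, 0.34, 0.94; O9-C7 0.95, 0.26, 0.00; C5-O9 1.06, 1.46, 1.78; C7-C2 1.02, 1.52, 1.97; C1-C5 1.38, 1.18, 0.95; C2-C11 1.97, 1.43, 1.03; C8-C1 1.39, 1.25, 1.01; C10-C8 1.42, 1.53, 1.75. O9-C7 joins the ether oxygen to the allyl methylene group, C1-C11 joins a ring carbon next to the oxygen-bearing carbon to the outer end of the allyl group, and in the calculation among the bonds that form or break the one furthest along at the transition state is O9-C7, which breaks, at 72% of its change in bond order; the one least far along is C1-C11, which forms, at 36%. Over the bonds that form or break (C1-C11 and O9-C7), and not over those that only change their order, the synchronicity at the transition state comes to 0.67; at 1 all of them would have gone through the same share of their change in bond order.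

Again reactant end, transition state, product end of the path: the labelled atoms' IAO charges, at B3LYP-D3(BJ)/def2-SVP, in e: C1 -0.22, -0.17, -0.16; C5 0.21, 0.28, 0.35; O9 -0.33, -0.46, -0.42; C7 -0.04, -0.16, -0.29; C2 -0.13, -0.16, -0.12; C11 -0.29, -0.20, -0.22; C10 -0.18, -0.17, -0.18; C8 0.00, 0.00, 0.03. O9 is the ether oxygen of the reactant and the carbonyl oxygen of the product, C7 is the methylene carbon bonded to it in the reactant and the terminal alkene carbon of the product, and the two largest shifts toward negative charge among the labelled atoms on the way to the transition state are O9's and C7's: 0.13 e and 0.12 e. The Wiberg orders of an atom's own changing bonds, summed at the reactant end of the path, then at the transition state, then at the product end: O9 (O9-C7 and C5-O9): 2.01, 1.72, 1.78, with a value at the transition state that is neither its lowest nor its highest by as much as 0.10; C7 (O9-C7 and C7-C2): 1.97, 1.78, 1.97, with its lowest value at the transition state.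

For the passage of the allyl group from O9 to C1 through the boat-shaped six-membered ring of reacting atoms, the calculation gives a barrier of 44.5 kcal/mol in electronic energy above the reactant at its lowest located minimum at ωB97M-V/def2-TZVP//B3LYP-D3(BJ)/def2-SVP in the gas phase.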